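Which groups sit on and next to the reacting atoms in `CC(C)C[C@H:7]([CH:4]=[CH2:2])[N+:6](C)(C)[O-:3]>>CC(C)C/[CH:7]=[CH:4]/[CH2:2][O:3][N:6](C)C`?

The step drawn here, read from left to right, is a [2,3]-Meisenheimer rearrangement of an allylic amine oxide.

In the reactant, N6 bears a formal positive charge and carries two methyl groups, C7 and O3, and O3 bears a formal negative charge. C7 is a stereocentre: besides N6 it carries one hydrogen, an isobutyl group and C4. C4 belongs to a vinyl group whose methylene end is C2.

Which bonds change between these atoms? C7-N6 breaks, and C2-O3 forms. C2-C4 drops to a single bond, and C4-C7 rises to a double bond.

What does the product `CC(C)C/[CH:7]=[CH:4]/[CH2:2][O:3][N:6](C)C` show at those atoms? C2 is a methylene carbon bonded to C4 and O3, and O3 joins it to N6; neither O3 nor N6 bears a formal charge. C7 carries the isobutyl group and one hydrogen and is no stereocentre. The double bond is drawn trans, with the isobutyl group and C2 on opposite sides.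

As its zero a barrier has the reactant at its lowest located minimum; one level serves throughout, B3LYP-D3(BJ)/def2-SVP, and the energies are electronic; nothing was optimised in a solvent model: the gas-phase geometries are kept, and the energy in such a model is computed on them as they are.

This step has a barrier of 14.4 kcal/mol in a conductor-like polarizable continuum model of acetonitrile and one of 12.9 kcal/mol in the SMD (solvation model based on density) continuum model of acetonitrile, a shift of -1.5 kcal/mol with the change of model.

Across the 43 steps counted in this class, the shifts centre on a median of -1.0 kcal/mol, with eight of ten inside -1.5 kcal/mol to -0.8 kcal/mol; this step belongs to those counted and lies at the lower edge of that span.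

Turning to a further step of this class, the barrier in the conductor-like model of acetonitrile less 1.0 kcal/mol serves as the estimate of the one in the SMD model of acetonitrile; the margin that goes with the estimate is 0.5 kcal/mol, the farthest that the span runs from its median; that margin is on the change of model alone.

For the step at hand, 14.4 kcal/mol less 1.0 kcal/mol gives 13.4 kcal/mol; computed in the SMD model of acetonitrile, the barrier is 12.9 kcal/mol; the two lie 0.5 kcal/mol apart, inside the margin; with nothing taken off the gap would be 1.5 kcal/mol. On the same geometries the more reliable ωB97M-V/def2-TZVP puts this step's gas-phase barrier 10.6 kcal/mol higher than B3LYP-D3(BJ)/def2-SVP does.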